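`C[C:5](=O)[O:7]/[CH:9]=[C:3](/C(=O)C(F)(F)F)[C:6](C)=[O:8]`

What does exchanging the cyanomethyl group on C3 for a trifluoroacetyl group do to the acetyl transfer from O7 to O8, both at its barrier and at its transition state?

The trifluoroacetyl member is drawn as `C[C:5](=O)[O:7]/[CH:9]=[C:3](/C(=O)C(F)(F)F)[C:6](C)=[O:8]>>C[C:5](=O)[O:8]/[C:6](C)=[C:3](/C(=O)C(F)(F)F)[CH:9]=[O:7]`, and the cyanomethyl member as `C[C:5](=O)[O:7]/[CH:9]=[C:3](/CC#N)[C:6](C)=[O:8]>>C[C:5](=O)[O:8]/[C:6](C)=[C:3](/CC#N)[CH:9]=[O:7]`. In both, the acetyl carbon C5 starts on O7, the oxygen on C9, and ends on O8, the carbonyl oxygen of C6. O8-C5 forms and O7-C5 breaks. Along the chain between the two oxygens, C3-C9 drops to a single bond and C3-C6 rises to a double bond, while C9-O7 rises to a double bond and O8-C6 drops to a single bond.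

The two members differ in one group, the one on C3. C3 is the middle atom of that chain. It carries neither the forming nor the breaking bond, and it is bonded to C6 and C9, the carbons that bear O8 and O7. Two questions are open. How high is the barrier in each member? And what do O8-C5 and O7-C5 look like at each transition state?

Energies are given in electronic energy at ωB97M-V/def2-TZVP//B3LYP-D3(BJ)/def2-SVP in the gas phase, unless something else is named, and a barrier is counted from the reactant at its lowest located minimum. With the exchange on C3 made, from the cyanomethyl member to the trifluoroacetyl member the barrier in electronic energy above the reactant at its lowest located minimum at ωB97M-V/def2-TZVP//B3LYP-D3(BJ)/def2-SVP in the gas phase goes down by 8.9 kcal/mol, from 20.0 kcal/mol to 11.1 kcal/mol.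

Now the transition states. Both bonds in question end on C5. In the optimised structures, O8-C5 at the transition state of the trifluoroacetyl member, 1.78 Å, and O7-C5, 1.79 Å, are about the same. Turning to the other member, O8-C5 at the transition state of the cyanomethyl member, 1.76 Å, and O7-C5, 1.78 Å, are about the same. The bond orders are of Wiberg's kind, in the IAO basis, at B3LYP-D3(BJ)/def2-SVP. Setting the two members side by side, the two members are about the same in the O8-C5 distance, the O7-C5 distance, the share of its change in bond order that O8-C5 has made and the share of its change in bond order that O7-C5 has made, all at the transition state. As for the position on the path, the transition state is central in both members.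

Where does the step end? The calculation finds that the reaction energy in electronic energy between the separate, relaxed molecules of the two sides at ωB97M-V/def2-TZVP//B3LYP-D3(BJ)/def2-SVP in the gas phase for the trifluoroacetyl member, 2.4 kcal/mol, is lower than that for the cyanomethyl member, 3.8 kcal/mol.

Finally, for the barrier once more, the barrier in electronic energy above the reactant at its lowest located minimum at B3LYP-D3(BJ)/def2-SVP in the gas phase for the trifluoroacetyl member, 7.9 kcal/mol, is lower than that for the cyanomethyl member, 18.0 kcal/mol.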